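The forecaster could see the two drawn molecules, the product and the list of bonds that change. No energy, no length and no bond order of the calculation was available to it. The step reads `[CH2:9]=[CH2:2].C[NH:3][C:10]1=[C:8]=[CH:6]1>>C[N:3]=[C:10]=[C:8]=[CH:6][CH2:2][CH3:9]`. As for the names used below, partner A is `C[NH:3][C:10]1=[C:8]=[CH:6]1`, which bears H3, N3, C6, C8 and C10, and partner B is `[CH2:9]=[CH2:2]`, which bears C2 and C9. In partner A a ring of three carbon atoms carries a methylamino group on C10, and N3 bears H3. The drawn structures demand four events. N3-H3 breaks and C6-C10 breaks, which opens the small ring. C2-C6 forms and C9-H3 forms, which ties both carbon atoms of partner B to what was partner A. The product `[CH3:9][CH2:2][CH:6]=[C:8]=[C:10]=[N:3]C` is an open chain in which N3, C10, C8 and C6 follow one another through double bonds, with a propyl-type end built from C6, C2 and C9. The reacting atoms H3, N3, C10, C6, C2 and C9 close a ring of six at the transition state.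

The forecaster reasoned that the step is a group transfer of the ene type, with partner B taking up both the hydrogen and the carbon end. It reasoned that the small ring with its cumulated double bonds is a costly arrangement, so that opening it should release a great deal of energy. In the forecaster's view the nitrogen lone pair would help by turning N3 into an imine-type centre as H3 departs. The forecaster concluded that the step should be strongly exothermic, and that the transition state should therefore be early. It expected C2-C6 to be still long there, and it expected N3-H3 to be only slightly stretched. Hydrogen motion and ring opening would then come after the barrier. The forecaster argued that an unactivated alkene and the demand for a cyclic arrangement should keep the barrier from vanishing, but that the pull toward the product should keep it below that of an ordinary ene reaction.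

Geometry comes first. The new carbon-carbon contact is found as C2-C6 measuring 2.16 Å at the transition state, against C2-C6 measuring 1.51 Å at the product end of the path. The blind forecast of 2.20 Å for C2-C6 at the transition state was 0.04 Å too long, which counts as a hit. The bond from nitrogen to the migrating hydrogen starts as N3-H3 measuring 1.02 Å at the reactant end of the path and appears as N3-H3 measuring 1.46 Å at the transition state. On this length, the forecast of 1.15 Å for N3-H3 was 0.31 Å too short. The hydrogen's new partner shows C9-H3 measuring 1.24 Å. The ring bond of partner A goes from C6-C10 measuring 1.35 Å at the reactant end of the path to C6-C10 measuring 1.43 Å at the transition state.

How far each bond has come needs a common scale: by bond order is meant the Wiberg bond order in the IAO basis, by charge the IAO charge, at B3LYP-D3(BJ)/def2-SVP. For the hydrogen transfer, N3-H3 has covered 65% of the way to its product bond order at the transition state, and C9-H3 has covered 61% of the way to its product bond order. On the carbon side, C2-C6 has covered 37% of the way to its product bond order, while C6-C10 has covered 22% of the way to its product bond order. The ring bond is the one to place in the sequence, and along the path C2-C6 changes before C6-C10. In the mean, the four forming and breaking bonds have made 46% of their change in bond order on average at the transition state. Regarding the position of the saddle point, the blind forecast that the transition state would be early does not hold: the transition state is central.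

The height of the barrier remains. A convention is needed here: what follows is electronic energy at ωB97M-V/def2-TZVP on geometries from B3LYP-D3(BJ)/def2-SVP in the gas phase wherever nothing else is named, with each barrier counted from the separated molecules. The cost can be split between the two molecules and their contact, and the 65.8 kcal/mol of electronic energy to distort partner A, the 17.7 kcal/mol of electronic energy to distort partner B and the electronic interaction energy of -39.9 kcal/mol between them add up to the barrier of 43.6 kcal/mol in electronic energy above the separated molecules at B3LYP-D3(BJ)/def2-SVP in the gas phase. With the larger basis, one functional yields a barrier of 52.3 kcal/mol in electronic energy above the separated molecules at M06-2X/def2-TZVP//B3LYP-D3(BJ)/def2-SVP in the gas phase. The reference functional arrives at a barrier of 53.0 kcal/mol in electronic energy above the separated molecules at ωB97M-V/def2-TZVP//B3LYP-D3(BJ)/def2-SVP in the gas phase. The blind forecast of 22.0 kcal/mol for the barrier in electronic energy above the separated molecules at ωB97M-V/def2-TZVP//B3LYP-D3(BJ)/def2-SVP in the gas phase was 31.0 kcal/mol too low.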